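How high is the barrier for this step? Before the answer, take the drawing and read it with me.

`[CuH:1]<-1<-2(<-[CH:4](=[CH2:3]1)Cc1cc(c(cc1)OC)-c1noc(COCc3ccccc3)c1)<-[P:2](C)(CC[P]2(C)C)C>>[Cu:1]<-1(<-[P](CC[P:2]1(C)C)(C)C)[C@H:4]([CH3:3])Cc1ccc(OC)c(-c2noc(COCc3ccccc3)c2)c1`

What sits on the metal? At the start Cu1 carries bis(dimethylphosphino)ethane. Look at that ligand: each phosphorus carries methyl groups, and the ethane bridge joins them into a ring with Cu1. P2 is the labelled phosphorus of the pair. Cu1 also holds H1, and it holds the alkene C4-C3 side-on. C3 is the terminal carbon of that alkene. C4 carries a methylene group, and that group leads to a substituted benzene ring with a methoxy group and a heteroaromatic ring of nitrogen and oxygen on it. A benzyl ether ends the chain on that second ring.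

Which atoms take part? By the drawing, C3-H1 forms while Cu1-H1 and Cu1-C3 break. In the end structure C3 is a methyl group, and C4 bears Cu1, one hydrogen and the methylene group.

What kind of step is this? As drawn, the step is an insertion of an alkene into a copper-hydrogen bond that leaves copper on the inner carbon.

Now for what the drawing leaves open. Which way round does the alkene add? The drawing fixed the direction of addition, the calculation did not find it, and the direction that puts Cu1 on C3 is not told here. What about the steps around this one? Just this step of the cycle was calculated. What about the other groups on the molecule? No other reactive group of the molecule was tried. Which spin state applies? The complex was taken as a singlet at all three points.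

What supplied the structures you are about to read? A neural network potential named OrbMol v2 provided both energies and geometries; OrbMol v2 approximates ωB97M-V/def2-TZVPD, and a small network trained at this level on like steps corrected geometries and energies alike.

Follow the hydrogen first. How does it leave the metal? Cu1-H1 moves from 1.59 Å before the step to 1.60 Å in the transition state. How does it arrive on carbon? C3-H1 goes from 1.65 Å at the saddle to 1.10 Å after the step.

Now turn to the carbons. What happens to the terminal carbon on copper? Cu1-C3 passes from 2.15 Å through 2.08 Å at the saddle to 2.91 Å. What becomes of the alkene? C4-C3 goes from 1.36 Å through 1.42 Å at the saddle point to 1.53 Å. What holds the metal to the product? After the step Cu1-C4 comes to 1.99 Å. And the ligand? Cu1-P2 is 2.26 Å at the saddle point and 2.36 Å after the step.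

Back to the opening question. Values are gas-phase electronic energy, counted from the first minimum. The path runs through a saddle point 12.9 kcal/mol above the start. The path started from one initial conformer.

Where does the path finish? The step ends 11.5 kcal/mol below its start. Read from that end point, the same profile gives 24.4 kcal/mol for the reverse step.

What must you keep in mind about the hydrogen? Zero-point energy is not part of the electronic energies, and a hydrogen moves in this step.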